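Groups on and next to the reacting atoms come straight from the drawing of the step, `CS[C:5](=[S:4])[O:7][C@H:9](CCC(=O)C(F)(F)F)[CH3:3]>>CS[C:5]([SH:4])=[O:7].O=C(CC[CH:9]=[CH2:3])C(F)(F)F`.

As drawn, from left to right, this step is a Chugaev elimination.

What is the molecule on the left? It is a dithiocarbonate ester. Its carbon C5 carries S4 as a doubly bound sulfur, O7 as a singly bound oxygen, and a methylthio group. O7 links C5 to C9, a stereocentre that also carries one hydrogen, the methyl carbon C3, and a chain of two methylene groups ending in a ketone carbonyl with a trifluoromethyl group on it. H3 is one of the three hydrogens on C3.

What stands on the right? Two molecules. One is a monoester of dithiocarbonic acid: C5 carries O7 as a carbonyl oxygen, S4 as a thiol sulfur bearing the former H3, and the methylthio group. The other is an unsaturated trifluoromethyl ketone whose chain ends in a vinyl group made of C9 and C3, with C3 as a methylene end. C9 is a stereocentre no longer.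

Which bonds are gone, and which are new? C9-O7 breaks, and this parts the two product molecules. H3 passes from C3 to S4: H3-C3 breaks and H3-S4 forms. C3-C9 rises to a double bond, O7-C5 rises to a double bond, and C5-S4 drops to a single bond.

How are the reacting atoms joined at the transition state? They form a ring of six atoms.

Electronic energies in the gas phase are used throughout; the geometries come from B3LYP-D3(BJ)/def2-SVP and stay the same at both levels; by reaction energy is meant the difference between the separate, relaxed molecules of the two sides.

This step's reaction energy is 16.3 kcal/mol at M06-2X/def2-TZVP and 15.5 kcal/mol at ωB97M-V/def2-TZVP; that is a shift of -0.8 kcal/mol.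

Within the class, over 148 counted steps, the shift has a median of -0.8 kcal/mol, eight of ten from -1.5 kcal/mol to -0.3 kcal/mol; among those counted, this step lies inside that span.

As to a further step of the class, its reaction energy at M06-2X/def2-TZVP less 0.8 kcal/mol stands for the one at ωB97M-V/def2-TZVP, with a margin of 0.7 kcal/mol (how far the span above reaches from its median); what the margin covers is the shift's spread among the counted steps, not the error of either level.

On this step 16.3 kcal/mol less 0.8 kcal/mol gives 15.5 kcal/mol, which is the value computed at ωB97M-V/def2-TZVP to the tenth.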